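In `COC/[CH:5]=[CH:7]/[C:3](C)=[N+:2]=[N-:9]>>COC[C@H:5]1[CH:7]=[C:3](C)[N:2]=[N:9]1` the one bond to make is C5-N9, and none has to break. As drawn, from left to right, this step is a 1,5-electrocyclisation of a vinyldiazo compound to a 3H-pyrazole. The starting material `COC/[CH:5]=[CH:7]/[C:3](C)=[N+:2]=[N-:9]` is an open chain. A methoxymethyl group sits on C5, which carries one hydrogen and is double-bonded to C7. C7 also carries one hydrogen and is singly bonded to C3. C3 bears a methyl group and the diazo unit: C3 is double-bonded to N2, N2 is positive and double-bonded to N9, and N9 is negative at the chain end. In the same step, C5-C7 and C3-N2 drop to single bonds and C7-C3 rises to a double bond. The product `COC[C@H:5]1[CH:7]=[C:3](C)[N:2]=[N:9]1` is a neutral five-membered ring of C5, C7, C3, N2 and N9, and C5 is now a stereocentre bearing its hydrogen and the methoxymethyl group. Gas phase, electronic energies, barriers from the reactant at its lowest located minimum; the geometries come from B3LYP-D3(BJ)/def2-SVP. Between B3LYP/def2-SVP and B3LYP-D3(BJ)/def2-SVP this step's barrier moves by -1.4 kcal/mol: from 26.3 kcal/mol to 24.9 kcal/mol. In its class 99 steps are computed alike, median move -0.3 kcal/mol; eight of ten of those steps lie between -0.7 kcal/mol and 0.0 kcal/mol: this step lies under the lower end of that span. The class's median move, -0.3 kcal/mol, is slight, and the allowance is what counts; what carries over to a next step computed alike is the barrier at B3LYP/def2-SVP plus the class's median, with an allowance of 0.4 kcal/mol, as an estimate of the barrier at B3LYP-D3(BJ)/def2-SVP: eight of ten or more of the steps counted came within the allowance. This step's own barriers, 26.3 kcal/mol at B3LYP/def2-SVP and 24.9 kcal/mol at B3LYP-D3(BJ)/def2-SVP, differ by 1.4 kcal/mol; adding the median gives 26.0 kcal/mol and leaves 1.1 kcal/mol: outside the allowance. The 99 steps counted do not include this step.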